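`F[C:7]1=[CH:1][CH:2]=[CH:3][C@H:9]1[SiH3:4]`

As drawn, the silyl group sits on C9, a saturated ring carbon, and the neighbouring ring carbon C7 carries the halogen: fluorine in the fluoro member `FC1=CC=C[C@H]1[SiH3]`, bromine in the bromo member `[SiH3][C@@H]1C=CC=C1Br`. The step carries silicon across the ring edge between these two carbons, as in the fluoro member: `F[C:7]1=[CH:1][CH:2]=[CH:3][C@H:9]1[SiH3:4]>>F[C@:7]1([SiH3:4])[CH:1]=[CH:2][CH:3]=[CH:9]1`. Si4-C7 forms and Si4-C9 breaks. C9-C3 rises to a double bond, C1-C2 rises to a double bond, C7-C1 drops to a single bond and C2-C3 drops to a single bond. The group that varies stands on an atom that gains a bond, and in each product C7 carries both the halogen and the silyl group.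

The forecaster reasoned that fluorine on a trigonal carbon would be stabilised by donation from its lone pairs and by a strong bond to that carbon. Turning C7 tetrahedral should cost this stabilisation. The forecaster expected bromine to be less sensitive to the hybridisation of the carbon it sits on. The forecaster concluded that the bromo member should have the lower barrier, and it estimated the gap between the two.

Energies are given in electronic energy at ωB97M-V/def2-TZVP//B3LYP-D3(BJ)/def2-SVP in the gas phase, unless something else is named, and a barrier is counted from the reactant at its lowest located minimum. On the order of the two members, the blind forecast that the bromo member would have the lower barrier holds: the barrier in electronic energy above the reactant at its lowest located minimum at ωB97M-V/def2-TZVP//B3LYP-D3(BJ)/def2-SVP in the gas phase for the bromo member, 15.8 kcal/mol, is lower than that for the fluoro member, 18.2 kcal/mol. The blind forecast of 2.0 kcal/mol for the gap by which the bromo member would lie below the other, both barriers taken in electronic energy above the reactant at its lowest located minimum at ωB97M-V/def2-TZVP//B3LYP-D3(BJ)/def2-SVP in the gas phase, came out 0.4 kcal/mol too small, which counts as a hit. In the calculation, the barrier in electronic energy above the reactant at its lowest located minimum at ωB97M-V/def2-TZVP//B3LYP-D3(BJ)/def2-SVP in the gas phase of the bromo member lies 2.4 kcal/mol below that of the fluoro member.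

Now the transition states, taken member beside member. The bond orders are of Wiberg's kind, in the IAO basis and the charges are IAO charges, at B3LYP-D3(BJ)/def2-SVP. The bonds to ask about are the two that silicon makes and breaks, the new one at the carbon bearing the halogen and the old one at its neighbour. Across Si4-C7 and Si4-C9, the mean share of their change in bond order that the two forming and breaking bonds have made at the transition state of the bromo member, 50%, is smaller than that at the transition state of the fluoro member, 56%. The transition state is central in both members. At C7 itself, the atom that holds the varied group, the charge on C7 at the transition state of the fluoro member, 0.18 e, is more positive than that at the transition state of the bromo member, -0.17 e. The two members are about the same in the charge on Si4, the charge on C9 and the synchronicity, all at the transition state.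

Each step ends with the halogen and the silyl group on C7, and the reaction energy in electronic energy between the separate, relaxed molecules of the two sides at ωB97M-V/def2-TZVP//B3LYP-D3(BJ)/def2-SVP in the gas phase for the bromo member, 2.5 kcal/mol, is lower than that for the fluoro member, 8.4 kcal/mol. For the two barriers once more, the barrier in electronic energy above the reactant at its lowest located minimum at B3LYP-D3(BJ)/def2-SVP in the gas phase for the bromo member, 17.6 kcal/mol, is lower than that for the fluoro member, 19.8 kcal/mol.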